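`C=CC[N+:6](=[CH2:2])[O-:9].C/[CH:8]=[CH:4]/C=O>>C=CC[N:6]1[CH2:2][C@H:4](C=O)[C@@H:8](C)[O:9]1`

`C1CC1[N+:6](=[CH2:2])[O-:9].C/[CH:8]=[CH:4]/C=O>>C[C@H:8]1[O:9][N:6](C2CC2)[CH2:2][C@@H:4]1C=O`

Read from left to right, both reactions drawn here are of one class: each is a 1,3-dipolar cycloaddition of a nitrone to an alkene.

Both members share the alkene partner, crotonaldehyde, whose double bond joins C4, which bears the formyl group, to C8, which bears a methyl group. Both also share the reacting core of the nitrone: a methylene carbon C2 doubly bonded to N6, which carries a formal positive charge, and O9, singly bonded to N6 and carrying a formal negative charge. The bond changes are the same in the allyl member and the cyclopropyl member. Two bonds form, C2-C4 and O9-C8, and no bond breaks. C2-N6 drops to a single bond, and C4-C8 drops to a single bond. The one group that differs stands on N6: an allyl group in the allyl member, attached through its methylene carbon with its carbon-carbon double bond at the chain's end, and a cyclopropyl group in the cyclopropyl member, attached through one carbon of its three-membered ring. N6 forms no new bond; it is the middle atom of the nitrone and stands next to C2 and O9, each of which forms one. Each product is a neutral isoxazolidine, a five-membered ring of N6, C2, C4, C8 and O9, with the formyl group on C4, the methyl group on C8 and the varied group on N6.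

Which barrier is the lower is said only for gaps over 1.0 kcal/mol; no structure is optimised anew for the other kind of energy: geometries and harmonic frequencies are those of B3LYP-D3(BJ)/def2-SVP; for either member a barrier is the height above the separated molecules; every barrier below is computed at B3LYP-D3(BJ)/def2-SVP in the gas phase; 298.15 K and 1 atm, ideal gas, are the conditions of the free energies; at the saddle point the two molecules move as one: of two molecules' translation and rotation only one molecule's is left, and the free energy counts that loss where the electronic energy does not. The members are compared by their exo transition states, and the endo ones are left out.

In electronic energy the barrier is 4.7 kcal/mol for the allyl member and 8.8 kcal/mol for the cyclopropyl member, a gap of 4.1 kcal/mol with the allyl member as the lower.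

The allyl member comes to a barrier of 19.3 kcal/mol in free energy, the cyclopropyl member to one of 23.3 kcal/mol, a gap of 4.0 kcal/mol with the allyl member as the lower.

With the change of the kind of energy the allyl member's barrier moves by +14.6 kcal/mol and the cyclopropyl member's by +14.5 kcal/mol; the cyclopropyl member's barrier less the allyl member's makes a gap of +4.1 kcal/mol before the change and of +4.0 kcal/mol after, a move of 0.1 kcal/mol.

Over 211 counted pairs, made of 286 reactions of this class, the sizes of the moves have these medians: 14.6 kcal/mol for a barrier, 0.5 kcal/mol for a gap; for eight of ten gaps the move is 0.8 kcal/mol or less; where the gap is called in electronic energy, in 136 pairs, the order holds in free energy in 116, turns in none and is too close to call in 20; the count takes in this pair too.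

Should a further pair of this class come up, the gap in free energy is usually found within 0.8 kcal/mol of the gap in electronic energy; the barriers themselves move at least twice as far: 14.6 kcal/mol in the median against 0.5 kcal/mol; none of these numbers says how accurate the harmonic treatment is.

With 0.1 kcal/mol, the move of this pair's gap lies within the allowance of 0.8 kcal/mol; and the order stands: the lower barrier is the allyl member's in electronic energy and in free energy.

How often such an estimate holds was counted on some computed cases of the class; for further cases it may hold less often.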